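`C/[CH:1]=[N+:6](/C)[O-:2].O=C1OC[CH:4]=[CH:7]1>>C[C@H:1]1[N:6](C)[O:2][C@H:4]2COC(=O)[C@@H:7]12`

`CC(=O)/[CH:1]=[N+:6](/C)[O-:2].O=C1OC[CH:4]=[CH:7]1>>CC(=O)[C@@H:1]1[N:6](C)[O:2][C@@H:4]2COC(=O)[C@H:7]12`

Each of the two reactions drawn here, read from left to right, is a 1,3-dipolar cycloaddition of a nitrone to an alkene.

The two structures differ in one group, the substituent on C1 of the nitrone: a methyl group in the methyl member, an acetyl group in the acetyl member. In each nitrone, C1 carries that group and one hydrogen and is double-bonded to N6, which also bears a methyl group and O2. N6 is drawn with a positive formal charge and O2 with a negative one. The alkene partner, the same molecule in both members, is a five-membered unsaturated lactone, in which C7 stands next to the ring carbonyl carbon and C4 next to the ring methylene carbon. Two bonds form in each reaction, C1-C7 and O2-C4. C1-N6 drops to a single bond, C7-C4 drops to a single bond, and no bond breaks as drawn. The changed group sits directly on C1, an atom that gains a bond, and none of its own atoms is among those labelled as reacting. Each product is neutral and holds a new five-membered ring of C1, N6, O2, C4 and C7, fused along C7-C4 to the lactone ring.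

Each structure is the one optimised at B3LYP-D3(BJ)/def2-SVP, whatever the level of its energy; no lower barrier is named where the two lie within 1.0 kcal/mol; the barriers are given in electronic energy, in the gas phase; a barrier means, for both members, the height above the separated molecules.

At B3LYP/def2-SVP the calculation gives 12.9 kcal/mol for the methyl member and 17.2 kcal/mol for the acetyl member; between the two lies a gap of 4.3 kcal/mol, the methyl member being the lower.

At B3LYP-D3(BJ)/def2-SVP, the methyl member has a barrier of 3.8 kcal/mol and the acetyl member one of 7.4 kcal/mol; between the two lies a gap of 3.6 kcal/mol, the methyl member being the lower.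

Going from B3LYP/def2-SVP to B3LYP-D3(BJ)/def2-SVP, the barrier of the methyl member moves by -9.1 kcal/mol, that of the acetyl member by -9.8 kcal/mol; the gap between the two, counted as the acetyl member's barrier less the methyl member's, changes from +4.3 kcal/mol to +3.6 kcal/mol, by 0.7 kcal/mol.

With 348 pairs of 443 reactions of this class counted, a barrier's move has a median size of 8.8 kcal/mol, a gap's move one of 0.5 kcal/mol, and eight of ten gaps move by no more than 0.9 kcal/mol; where the gap is called at B3LYP/def2-SVP, in 245 pairs, the order holds at B3LYP-D3(BJ)/def2-SVP in 228, turns in none and is too close to call in 17; this pair is one of those counted.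

With a further pair of the class in view, the gap at B3LYP-D3(BJ)/def2-SVP is usually found within 0.9 kcal/mol of the gap at B3LYP/def2-SVP; a barrier by itself moves by 8.8 kcal/mol in the median, at least twice as far as a gap (0.5 kcal/mol); what is counted is what the change of level does to a pair's gap, not the error of either level.

This pair's own move of the gap, 0.7 kcal/mol, lies within the 0.9 kcal/mol that covers eight cases of ten; the methyl member has the lower barrier at B3LYP/def2-SVP and at B3LYP-D3(BJ)/def2-SVP alike: the order holds.

How often such an estimate holds was counted on some computed cases of the class; for further cases it may hold less often.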